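Which bonds have to be made and broken in `Clc1cccc(CC[S@@H+:5][SiH2-:7])c1>>Clc1cccc(CC[S:5][SiH3:7])c1`, and what does the step look like from each of its two sides?

The bond to make is Si7-H5, and the bond to break is S5-H5. The step drawn here, read from left to right, is a shift of a hydrogen from sulfur to silicon in the Lewis adduct of a silylene with a single thiol molecule, the second half of the insertion into the S-H bond, computed in the gas phase. Take the left side, `[SiH2-:7][SH+:5]CCc1cccc(Cl)c1`, as drawn. This is a single molecule with no net charge, and it still bears two formal charges, a plus on S5 and a minus on Si7. H5 is attached to S5 on this side. The organic part of the molecule is a two-carbon chain that ends in a benzene ring, with chlorine meta to the chain. Now count at the reacting atoms. S5 has three bonds and one lone pair, and Si7 has three bonds and one lone pair. Turn to the right side, `[SiH3:7][S:5]CCc1cccc(Cl)c1`, a silyl sulfide in which no atom bears a formal charge. Here S5 has two bonds and two lone pairs, while Si7 has four bonds and no lone pair. H5 is now one of three hydrogens on Si7, and those three hydrogens make up the silyl group. S5 and Si7 are neighbours in the drawing, so H5 ends on the atom next to the one it started from, and the shift crosses a single bond.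

Both reaction energies are taken between the reactant and the product, each at its lowest located minimum, the reactant side's energy being taken off the product side's; in this class one molecule becomes another; a single level serves throughout, B3LYP-D3(BJ)/def2-SVP in the gas phase, for geometries and harmonic frequencies too; 298.15 K, every species an ideal gas at 1 atm; the entropy term means minus the temperature times the entropy of the product side less that of the reactant side, so lost entropy shows as a plus. This step's reaction energy: -44.3 kcal/mol in electronic energy, -42.0 kcal/mol in free energy; the correction is +2.3 kcal/mol. By itself the entropy term is +1.8 kcal/mol: no molecule is gained or lost, so almost none of the free motion becomes vibration, or vibration free motion; the remaining +0.5 kcal/mol of the correction comes from zero-point energy and thermal enthalpy. Class aside, over 17,607 computed steps in which one molecule becomes another, none larger than 26 non-hydrogen atoms, the corrections centre on a median of +0.1 kcal/mol, with four in five between -1.6 kcal/mol and +3.1 kcal/mol; for any such step of a class not counted here the rule by the count of molecules lets the electronic reaction energy stand as the estimate; margin 3.0 kcal/mol. In this class by itself 141 steps are counted: a median correction of +1.3 kcal/mol, with four in five from +0.5 kcal/mol to +2.2 kcal/mol; this step lies over that range. Knowing the class sharpens the estimate: add 1.3 kcal/mol to the electronic reaction energy of a further step to reach the one in free energy, margin 0.9 kcal/mol (how far that range reaches from its median: at least four in five of the counted steps stay within that margin); the margins told here describe the correction's spread, not the reaction energy's accuracy; a class whose margin is over half of its median (0.9 kcal/mol on 1.3 kcal/mol) settles the correction's sign in four cases of five and leaves its size between +0.5 kcal/mol and +2.2 kcal/mol: the sign carries over, the amount does not. Here the rule by the count of molecules leaves -44.3 kcal/mol as it stands, and the calculation gives -42.0 kcal/mol: a gap of 2.3 kcal/mol, inside that rule's margin of 3.0 kcal/mol. The class's rule on this step: -44.3 kcal/mol plus 1.3 kcal/mol gives -43.0 kcal/mol, which lies 1.0 kcal/mol from the computed -42.0 kcal/mol, outside the class's margin of 0.9 kcal/mol; on this step the class's rule is the closer of the two.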